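How high is the barrier when a ring on an aminopyrimidine has to swing through the plane of that pyrimidine? Coordinates and energies were computed with a neural network potential named OrbMol v2. The answer begins with the drawings. The first molecule is `CCn1ccc2c[c:5](-[c:1]3cnc(N)[n:8][c:7]3-[c:3]3[cH:2]c(F)cc[c:4]3O)ccc21`, case A. Its pyrimidine carries an amino group on the carbon between the ring nitrogens, an ethylindole unit attached through C5-C1, and, through C7-C3, a benzene ring with a fluorine and a hydroxy group. The second molecule is `Nc1n[c:13](-c2cccc[cH:15]2)[c:14](-[c:10]2[n:11](-[c:16]3cccc[cH:9]3)nn[n:18]2)[cH:17]n1`, case B. Its pyrimidine also carries an amino group between the ring nitrogens and, through C10-C14, a tetrazole ring; phenyl groups sit on both of these rings. Alike in both is the pyrimidine end of the moving bond, a ring carbon with a ring neighbour that carries an aryl group. In each the step is a biaryl-type turn through the plane. What differs there is the partner atom, a benzene carbon in case A and a tetrazole carbon in case B, and the other ring neighbour on the pyrimidine, a nitrogen in case A and a carbon in case B. These molecules differ in more than the groups beside the axis. The ethyl group on the indole nitrogen and the fluorine belong to that outer part of the drawing.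

Case A comes first, and its atoms are best read in pairs, each pair being a meeting at the plane. Of the four atoms beside the axis of case A, N8 is bare, C1 bears an aryl ring, C2 bears a hydrogen and C4 bears a hydroxy group. In the flat form of case A C1 lines up with C2, and N8 with C4. A turn about C5-C1 of case A comes with the motion. The angle between the two ring planes of case A is about 35° in the starting form, 2° at the top of the barrier and about 35° in the final form. At the top of the barrier, where C1 of case A meets C2, C5···H2 is down to 2.23 Å. The energy scale now needs stating. Energies are gas-phase electronic energy, counted from the starting minimum. The path crosses a saddle point 2.6 kcal/mol above the start for case A. Each barrier comes from one starting conformer only. The end of case A lies at 0.6 kcal/mol against the start, which counts as level. The potential aims to copy ωB97M-V with def2-TZVPD.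

Case B follows in the same order. Of the four atoms beside the axis of case B, N11 bears an aryl ring, N18 is bare, C13 bears an aryl ring and C17 bears a hydrogen. Going through the plane brings N11 of case B past C17 and N18 past C13. A turn about N11-C16 of case B comes with the motion. The angle between the two ring planes of case B moves from about 85° through 3° at the top of the barrier to about 60°. The torsion angle N11-C10-C14-C13 of case B measures 175° at the top of the barrier. Where N11 of case B passes C17, C16···H17 closes to 2.34 Å at the top of the barrier. On the edge where N18 of case B faces C13, the closest contact at the top of the barrier is N18···H15 at 2.87 Å. C10-C14 of case B keeps the value 1.47 Å from start to end. At the top of the barrier the angle C10-C14-C17 of case B comes to 122°; it is 118° in the starting form and 120° in the final form. The energy profile peaks at a saddle point 8.1 kcal/mol above the start for case B. The step of case B ends 1.4 kcal/mol above its start. A single saddle point was located for each molecule, and others may exist. That leaves a return barrier of case B of 6.7 kcal/mol. From case A to case B the barrier goes up by 5.5 kcal/mol.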